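The enol `[CH2:3]=[CH:6]O` carries a hydroxyl group on C6, and its other alkene carbon, C3, is a plain methylene end. In the aldehyde `CC[CH:5]=O` the carbon C5 bears a doubly bonded oxygen, an ethyl group and the hydrogen H5. The product `CC[C:5](=O)[CH2:3][CH2:6]O` shows what has to happen. C3-C5 forms, C6-H5 forms, and C5-H5 breaks. The double bond C6-C3 drops to a single bond. The reacting atoms C3, C5, H5 and C6 make up a ring of four atoms at the transition state.

What would one expect from these drawings alone? The forecaster reasoned that the hydroxyl group on C6 should make C3 the end of the enol suited to attack C5. It reasoned that the carbon-carbon bond could therefore run on its own for a while, with opposite charges expected on the aldehyde oxygen and on C6. The forecaster thought that H5 would move only once this charge separation had developed, so that the path would show a stage of carbon-carbon closure and then a stage of hydrogen migration. At the saddle point H5 was expected to have started leaving C5 while not yet being firmly attached to C6, so the loss of the old bond to hydrogen should precede the making of the new one. The forecaster concluded that the transition state would lie late. It reasoned that a four-centre hydrogen transfer should overlap poorly and would cost a great deal of energy, trimmed somewhat by the substituents.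

Two conventions come before the numbers: charges are IAO charges and bond orders are Wiberg bond orders in the IAO basis. Also, energies are given in electronic energy at B3LYP-D3(BJ)/def2-SVP in the gas phase, unless something else is named, and a barrier is counted from the complex of the two partners.

Where do the four atoms stand near the reactant end? There the distances from C3 to C5 and from H5 to its two carbons are the things to look at: 3% into the stretch of the path in which the bonds change, the electronic energy at B3LYP-D3(BJ)/def2-SVP in the gas phase stands at 20.1 kcal/mol above the complex of the two partners; C6-H5 is 2.23 Å long (bond order 0.00), C3-C5 is 2.26 Å long (0.14), C5-H5 is 1.13 Å long (0.88).

How high is the top of the path? The calculation finds a 51.4 kcal/mol barrier in electronic energy above the complex of the two partners at B3LYP-D3(BJ)/def2-SVP in the gas phase. With the energy taken again on the same geometry, the result is a 53.0 kcal/mol barrier in electronic energy above the complex of the two partners at ωB97M-V/def2-TZVP//B3LYP-D3(BJ)/def2-SVP in the gas phase. On the height, the blind forecast of 48.0 kcal/mol for the barrier in electronic energy above the complex of the two partners at B3LYP-D3(BJ)/def2-SVP in the gas phase was 3.4 kcal/mol too low.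

Where on the path does that top lie? The transition state comes at 62% of the stretch of the path in which the bonds change. As to its position, the blind forecast that the transition state would be late does not hold: judged by how far the bond changes have come, the transition state is central.

Do the bonds change one by one? For the carbon-carbon bond and the new bond to hydrogen, along the path C3-C5 changes before C6-H5. For the old bond to hydrogen, along the path C5-H5 lags behind C3-C5. Between the two bonds of H5: the blind forecast that C5-H5 would change before C6-H5 along the path stays open: the calculation does not settle it. The forecast that the path would run in two stages does not hold: the path has a single stage.

What is left to look at is the product end, where H5 and the new carbon-carbon link can be inspected once again: 99% into the stretch of the path in which the bonds change, the electronic energy at B3LYP-D3(BJ)/def2-SVP in the gas phase stands at 6.1 kcal/mol above the complex of the two partners; C6-H5 is 1.13 Å long (bond order 0.88), C3-C5 is 1.57 Å long (0.93), C5-H5 is 1.85 Å long (0.05).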